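In `C[O:3][C:7][CH2:1]c1cccnc1>>C[O:3]/[CH:7]=[CH:1]/c1cccnc1` a methoxy group sits on C7 and a pyridine ring on the neighbouring carbon C1. The step drawn here, read from left to right, is a 1,2-shift of hydrogen in a singlet carbene.

The reactant `C[O:3][C:7][CH2:1]c1cccnc1` is a neutral molecule with a chain of two carbons between its two substituents. C7, the carbene carbon, is drawn with two bonds and no hydrogen: one bond to O3, one to C1. O3 carries the methyl group of the methoxy group besides its bond to C7. C1 is a methylene carbon: it bears two hydrogens, one of them the named H1, and is joined to C7 and to the ring. The ring has six atoms, five carbons and one nitrogen, and the attachment to C1 lies on the ring carbon meta to that nitrogen, with one ring carbon between them. The nitrogen carries no hydrogen, and no atom in the drawing carries a formal charge. Neither reacting carbon bears a further substituent. The new bond is H1-C7, and H1-C1 breaks. C1-C7, a single bond in the reactant, rises to a double bond. The pyridine ring and the methoxy group stand in both structures as drawn, attached to the same carbons. The product `C[O:3]/[CH:7]=[CH:1]/c1cccnc1` is an enol ether with a new carbon-carbon double bond, drawn with the methoxy group and the ring trans across it; C7 now bears the former H1, and C1 keeps one hydrogen.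

Both barriers are electronic energies in the gas phase, counted from the reactant at its lowest located minimum, on geometries from B3LYP-D3(BJ)/def2-SVP. At B3LYP-D3(BJ)/def2-SVP this step's barrier is 18.6 kcal/mol, at ωB97M-V/def2-TZVP 20.5 kcal/mol: a move by +1.9 kcal/mol. For that change the class's median is +0.8 kcal/mol over 117 steps computed alike; eight of ten lie between -0.7 kcal/mol and +2.2 kcal/mol; this step lies inside that span. Add the class's median to a barrier at B3LYP-D3(BJ)/def2-SVP: in eight of ten or more of these steps the sum lay within 1.5 kcal/mol of the barrier at ωB97M-V/def2-TZVP; on a next step of the class allow for as much. For this step too the sum came within the allowance: 19.4 kcal/mol, 1.1 kcal/mol from its barrier at ωB97M-V/def2-TZVP; without the median added the miss is 1.9 kcal/mol; this step is one of the 117 steps counted.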